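`C/[N+:3]([O-:5])=[CH:9]/c1ccc(F)cc1.C/[CH:7]=[CH:2]/C=O`

Two bonds have to be made here: C9-C2 forms and O5-C7 forms. Nothing is broken outright as the structures are drawn. C9-N3 drops to a single bond, and C2-C7 drops to a single bond as well. The partners are `C/[N+:3]([O-:5])=[CH:9]/c1ccc(F)cc1`, where N3 carries a methyl group, the oxide O5 and the double bond to C9, and `C/[CH:7]=[CH:2]/C=O`, where C2 bears the aldehyde group and C7 a methyl group. The product `C[N:3]1[O:5][C@@H:7](C)[C@H:2](C=O)[C@H:9]1c1ccc(F)cc1` holds a ring of five members made of N3, O5, C7, C2 and C9.

What has to be known about the saddle point before any energy is asked for? In the optimised structure the reacting atoms form a ring of five atoms, and the approach is endo, with the aldehyde partner s-cis. That geometry, like the minima on both sides, was optimised at B3LYP-D3(BJ)/def2-SVP in the gas phase; every other level named below is a single point on those same geometries.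

Which convention do the energies obey? It has to be fixed once: barriers are counted from the separated molecules; unless something else is named they are given in electronic energy, in the gas phase, at B3LYP-D3(BJ)/def2-SVP.

How high is the barrier at the geometry's own level? The optimisation yields a barrier in electronic energy above the separated molecules at B3LYP-D3(BJ)/def2-SVP in the gas phase that comes to 4.5 kcal/mol. A sceptic asks at once what the other levels make of the same geometries. The next level to ask has a barrier in electronic energy above the separated molecules at B3LYP-D3(BJ)/def2-TZVP//B3LYP-D3(BJ)/def2-SVP in the gas phase that comes to 11.0 kcal/mol. Next in line stands a barrier in electronic energy above the separated molecules at M06-2X/def2-TZVP//B3LYP-D3(BJ)/def2-SVP in the gas phase that comes to 9.8 kcal/mol. Then comes a barrier in electronic energy above the separated molecules at PBE0-D3(BJ)/def2-TZVP//B3LYP-D3(BJ)/def2-SVP in the gas phase that comes to 8.4 kcal/mol. The final entry is a barrier in electronic energy above the separated molecules at ωB97M-V/def2-TZVP//B3LYP-D3(BJ)/def2-SVP in the gas phase that comes to 8.7 kcal/mol.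

And what does the ring closure return? At the geometry's own level the calculation finds a -22.0 kcal/mol reaction energy in electronic energy between the separate, relaxed molecules of the two sides at B3LYP-D3(BJ)/def2-SVP in the gas phase. On the same geometries there is then a -14.4 kcal/mol reaction energy in electronic energy between the separate, relaxed molecules of the two sides at B3LYP-D3(BJ)/def2-TZVP//B3LYP-D3(BJ)/def2-SVP in the gas phase. After it stands a -25.7 kcal/mol reaction energy in electronic energy between the separate, relaxed molecules of the two sides at M06-2X/def2-TZVP//B3LYP-D3(BJ)/def2-SVP in the gas phase. The following one shows a -23.6 kcal/mol reaction energy in electronic energy between the separate, relaxed molecules of the two sides at PBE0-D3(BJ)/def2-TZVP//B3LYP-D3(BJ)/def2-SVP in the gas phase. The series closes with a -28.7 kcal/mol reaction energy in electronic energy between the separate, relaxed molecules of the two sides at ωB97M-V/def2-TZVP//B3LYP-D3(BJ)/def2-SVP in the gas phase.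

How does each barrier stand against that of the geometry's own level? In electronic energy in the gas phase, the change from B3LYP-D3(BJ)/def2-SVP to B3LYP-D3(BJ)/def2-TZVP//B3LYP-D3(BJ)/def2-SVP raises the barrier, counted from the separated molecules, by 6.5 kcal/mol. In electronic energy in the gas phase, the change from B3LYP-D3(BJ)/def2-SVP to M06-2X/def2-TZVP//B3LYP-D3(BJ)/def2-SVP raises the barrier, counted from the separated molecules, by 5.2 kcal/mol. In electronic energy in the gas phase, the change from B3LYP-D3(BJ)/def2-SVP to PBE0-D3(BJ)/def2-TZVP//B3LYP-D3(BJ)/def2-SVP raises the barrier, counted from the separated molecules, by 3.9 kcal/mol. In electronic energy in the gas phase, the change from B3LYP-D3(BJ)/def2-SVP to ωB97M-V/def2-TZVP//B3LYP-D3(BJ)/def2-SVP raises the barrier, counted from the separated molecules, by 4.2 kcal/mol.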